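The forecaster could see the drawn structures, the bonds that change, the level and the medium. It could see no number of the calculation: no energy, no length, no bond order.

What was drawn? The reaction is `C[c:9]1[n:3][cH:1][cH:2][n:5][n:6]1.C=CC[CH:10]=[CH2:8]>>C=CC[C@H:10]1[C@@:9]2(C)[N:3]=[CH:1][C@H:2]([N:5]=[N:6]2)[CH2:8]1`. As drawn, from left to right, this step is a Diels-Alder reaction of an azine with an alkene. Partner A is `C[c:9]1[n:3][cH:1][cH:2][n:5][n:6]1`, which bears C1, C2, N3, N5, N6 and C9, and partner B is `C=CC[CH:10]=[CH2:8]`, which bears C8 and C10.

Partner A is a six-membered ring with three nitrogen atoms and one methyl group. That methyl group stands on C9, and C2 carries a hydrogen. C8 and C10 belong to one alkene of partner B, with C8 as its methylene end and C10 carrying the allyl chain. The second alkene of partner B stays as drawn.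

Which bonds change? C9-C10 and C2-C8 form in this step. C10-C8 drops to a single bond. N6-N5 rises to a double bond, and N3-C1 rises to a double bond as well. C9-N3, C9-N6, N5-C2 and C1-C2 each drop to a single bond.

What height should the barrier have? The forecaster reasoned that the ring of partner A should be a good acceptor. It reasoned that the alkene should be a weak donor with only an allyl chain on it. The forecaster expected a wide orbital gap from that pairing and a high barrier with it.

What lengths should the two new bonds have at the saddle point? The forecaster expected C2-C8 to be short because the methylene end C8 should be the stronger donor and C2 should have no substituent in the way. The forecaster judged that C9-C10 should stay long because both of its carbons bear a substituent.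

What look should the transition state have? The forecaster reasoned that one bond already short and one still long should place it in the middle of the path.

Now the calculation, and the height of the climb. Unless something else is named, an energy here is an electronic energy at PBE0-D3(BJ)/def2-TZVP on geometries from B3LYP-D3(BJ)/def2-SVP in the gas phase, and a barrier is counted from the complex of the two partners. For this step, the barrier in electronic energy above the complex of the two partners in the gas phase, always with the saddle point and the minima on both sides as optimised at B3LYP-D3(BJ)/def2-SVP, comes to 24.0 kcal/mol at B3LYP-D3(BJ)/def2-SVP, 25.6 kcal/mol at B3LYP/6-31G(d), 23.1 kcal/mol at B3LYP-D3(BJ)/6-31G(d), 28.3 kcal/mol at ωB97X-D/def2-TZVP and 21.1 kcal/mol at PBE0-D3(BJ)/def2-TZVP. The blind forecast of 27.0 kcal/mol for the barrier in electronic energy above the complex of the two partners at PBE0-D3(BJ)/def2-TZVP//B3LYP-D3(BJ)/def2-SVP in the gas phase was 5.9 kcal/mol too high.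

Is there a stop on the way? The path runs in one stage. Between its two ends lies a reaction energy of -15.6 kcal/mol in electronic energy between the minima at the two ends of the path at PBE0-D3(BJ)/def2-TZVP//B3LYP-D3(BJ)/def2-SVP in the gas phase.

Where does the cost of reaching the saddle point sit? The electronic distortion energy of partner B at B3LYP-D3(BJ)/def2-SVP in the gas phase, 12.7 kcal/mol, is smaller than that of partner A, 23.5 kcal/mol. Against that stands an electronic interaction energy of -19.4 kcal/mol between the two distorted partners at the transition state at B3LYP-D3(BJ)/def2-SVP in the gas phase.

What do the two new bonds measure there? The optimised structure has C9-C10 measuring 2.22 Å at the transition state. The forecast of 2.60 Å for C9-C10 was 0.38 Å too long. Its companion bond comes with C2-C8 measuring 2.07 Å. The forecast of 2.15 Å for C2-C8 was 0.08 Å too long, which counts as a hit. For scale, the calculation ends with C9-C10 measuring 1.57 Å at the product end of the path and C2-C8 measuring 1.56 Å.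

Does charge pass between the partners? The bond orders are of Wiberg's kind, in the IAO basis and the charges are IAO charges, at B3LYP-D3(BJ)/def2-SVP. In the calculation, partner A has taken up 0.10 e of charge at the transition state, and partner B has given up 0.10 e of charge at the transition state.

How far have the bonds come? The two new ones show a bond order of 0.36 for C9-C10 at the transition state and a bond order of 0.44 for C2-C8. The two that head for double bonds show a bond order of 1.64 for N6-N5 and a bond order of 1.62 for N3-C1. Around the ring the computed structure has a bond order of 1.20 for C9-N6, a bond order of 1.21 for N5-C2 and a bond order of 1.23 for C9-N3. The remaining two stand at a bond order of 1.20 for C1-C2 and a bond order of 1.46 for C10-C8. C9-C10 stands at 38% of its change in bond order, and C2-C8 stands at 46% of its change in bond order. On average the two forming bonds stand at 42% of their change in bond order. The blind forecast that the transition state would be central holds: this is a central transition state.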